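Two bonds have to be made in `CO[C:9](=[CH2:6])[C:7](OC)=[CH2:3].CC[CH:4]=[S:2]>>CC[C@H:4]1[CH2:6][C:9](OC)=[C:7](OC)[CH2:3][S:2]1`: C6-C4 and C3-S2. On the breaking side stand double bonds: C4-S2 drops to a single bond, C6-C9 drops to a single bond and C7-C3 drops to a single bond, while C9-C7 rises to a double bond. The step drawn here, read from left to right, is a hetero-Diels-Alder reaction of a diene with a thiocarbonyl compound. The diene is a chain of four carbons, C6, C9, C7 and C3, with a double bond at each end of the chain. C6 and C3 are its methylene ends, and C9 and C7 are its inner carbons, each carrying a methoxy group through oxygen. The thiocarbonyl compound is propanethial: S2 is double-bonded to C4, and C4 carries one hydrogen and an ethyl group. What is new in the product is a six-membered ring with S2 as its one heteroatom; C4 in it is a stereocentre bearing ethyl and one hydrogen, C6 and C3 are ring methylene groups, and the methoxy groups stand on the two ends of the ring's double bond. The transition state is exo, with ethyl as the reference group, and its reacting atoms form a ring of six. Measured from the separated molecules, the two barriers share one level, B3LYP-D3(BJ)/def2-SVP, which also gave geometries and harmonic frequencies; each gas counts as ideal, 1 atm, 298.15 K; in this class two molecules meet at the saddle point. Zero-point energy, thermal enthalpy and entropy all change on the way up; the first two changes, and minus the temperature times the third, make the electronic barrier a free energy of activation. For this step the calculation gives 7.7 kcal/mol in electronic energy and 21.9 kcal/mol in free energy: its correction is +14.2 kcal/mol. The entropy term alone comes to +13.3 kcal/mol: at the saddle point two molecules move as one unit, and free motion has turned into vibration. The class is counted over 148 steps: their median correction is +14.7 kcal/mol, and four in five of them fall between +13.8 kcal/mol and +15.8 kcal/mol; the step told here lies inside that range. The electronic barrier of a further step, raised by 14.7 kcal/mol, estimates the barrier in free energy; the margin, 1.1 kcal/mol, was enough for at least four in five counted steps. The rule's answer for this step is 22.4 kcal/mol, the calculated barrier 21.9 kcal/mol; they part by 0.5 kcal/mol: inside the margin. On the same geometries the more reliable ωB97M-V/def2-TZVP gives this step an electronic barrier of 14.7 kcal/mol.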